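The phenyl member: `C/[N:9]=[CH:5]/[O:2][C:8](=O)c1ccccc1>>C[N:9]([CH:5]=[O:2])[C:8](=O)c1ccccc1`

The hydrogen member: `C/[N:9]=[CH:5]/[O:2][CH:8]=O>>C[N:9]([CH:5]=[O:2])[CH:8]=O`

As drawn, from left to right, either reaction is a Mumm rearrangement.

Both reactions share one reacting framework: a methyl group on N9, a double bond from N9 to C5, one hydrogen on C5, and a single bond from C5 to O2, which in turn is bonded to the carbonyl carbon C8. Each reactant is an imidate whose oxygen bears an acyl group, and C8 keeps its own carbonyl oxygen from reactant to product. In both members the new bond N9-C8 forms and the bond O2-C8 breaks, while C5-N9 drops to a single bond and C5-O2 rises to a double bond. In the phenyl member C8 bears a phenyl ring, which makes the acyl group a benzoyl group; in the hydrogen member C8 bears a hydrogen atom, which makes it a formyl group. That group is the one change between the members, and it sits directly on a reacting atom: C8 is the atom that gains one bond and loses another. The product of the phenyl member has a methyl, a formyl and a benzoyl group on N9; that of the hydrogen member has a methyl and two formyl groups on N9. Each product is an imide, with N9 bonded to the carbonyl carbons C5 and C8.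

Every barrier below is an electronic energy at B3LYP-D3(BJ)/def2-SVP; which barrier is the lower is said only for gaps over 1.0 kcal/mol; the geometries come from the gas phase for both media; a barrier means, for both members, the height above the reactant at its lowest located minimum.

In the gas phase, the phenyl member has a barrier of 22.7 kcal/mol and the hydrogen member one of 22.8 kcal/mol; at 0.1 kcal/mol apart the two are too close to call.

The phenyl member's barrier stands at 22.1 kcal/mol and the hydrogen member's at 21.0 kcal/mol in a conductor-like polarizable continuum model of acetonitrile: the two lie 1.1 kcal/mol apart, and the hydrogen member has the lower barrier.

Between the gas phase and the conductor-like model of acetonitrile the two barriers move by -0.6 kcal/mol (the phenyl member) and -1.8 kcal/mol (the hydrogen member); the gap between the two, counted as the hydrogen member's barrier less the phenyl member's, changes from +0.1 kcal/mol to -1.1 kcal/mol, by 1.2 kcal/mol.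

For the 136 pairs counted in this class, which 109 reactions make up, barriers move by 0.7 kcal/mol in the median, gaps by 0.5 kcal/mol, each taken without its sign; in eight of ten pairs the gap moves by 1.0 kcal/mol at most; among the 70 pairs with a called gap in the gas phase the order is the same in the conductor-like model of acetonitrile for 51, the other way round for none and too close to call for 19; this pair is among those counted.

When a further pair of the class is taken up, what the gap is in the gas phase serves as the estimate in the conductor-like model of acetonitrile, and 1.0 kcal/mol is what eight of ten keep within; a barrier by itself moves by 0.7 kcal/mol in the median, more than a gap (0.5 kcal/mol) but less than twice as far; these numbers are on the change of medium alone, not on how true the continuum model is.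

Here the gap moves by 1.2 kcal/mol and so lies beyond the 1.0 kcal/mol that eight of ten keep; the order of the two is too close to call in the gas phase and called in the conductor-like model of acetonitrile, with the hydrogen member the lower.

How often such an estimate holds was counted on some computed cases of the class; for further cases it may hold less often.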